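I start with what is drawn. One partner is `CN(C)C(=O)[CH:1]=[N+:9]=[N-:7]`. C1 bears a hydrogen and the carbonyl carbon of the dimethylamide group. C1 is joined to N9, which bears the positive formal charge, and N9 is joined to the terminal N7, which bears the negative one. The other partner is `C[C:4]1=[CH:6]C1`, a ring of three carbons. C4 bears a methyl group. C6 bears only a hydrogen. Both are tied to the same ring methylene.

Now the product, `CN(C)C(=O)[C@@H:1]1[N:9]=[N:7][C@@H:6]2C[C@:4]12C`. C1-C4 forms and N7-C6 forms. So two bonds form, and the methyl-bearing carbon goes to the amide-bearing carbon. C1-N9 drops to a single bond. C4-C6 drops to a single bond. The small carbon ring stays in the product, sharing the C4-C6 edge with the new nitrogen-containing ring.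

At the saddle point the reacting atoms C1, N9, N7, C6 and C4 form a ring of five atoms, with the amide carbonyl group s-trans to the C1-N9 bond. The saddle point and the minima on both sides were optimised at B3LYP-D3(BJ)/def2-SVP. Every other level is a single point on those structures.

What is open? How high is the barrier at the geometry's own level? What does each of the other levels make of it? I need a convention here: barriers are counted from the separated molecules; unless something else is named they are given in electronic energy, in the gas phase, at B3LYP-D3(BJ)/def2-SVP.

I take the geometry's own level as my reference, where the calculation finds a barrier in electronic energy above the separated molecules at B3LYP-D3(BJ)/def2-SVP in the gas phase that comes to 9.9 kcal/mol. Next I keep to the related name without the added term and with another basis set, and I get a barrier in electronic energy above the separated molecules at B3LYP/6-31G(d)//B3LYP-D3(BJ)/def2-SVP in the gas phase that comes to 18.6 kcal/mol. I move on to the next family of names, and its single point yields a barrier in electronic energy above the separated molecules at M06-2X/6-311+G(d,p)//B3LYP-D3(BJ)/def2-SVP in the gas phase that comes to 14.8 kcal/mol. With the other basis set under that name the result is a barrier in electronic energy above the separated molecules at M06-2X/def2-TZVP//B3LYP-D3(BJ)/def2-SVP in the gas phase that comes to 17.3 kcal/mol.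

The reaction energies come next, in the same order. The optimised minima give a reaction energy of -53.1 kcal/mol in electronic energy between the separate, relaxed molecules of the two sides at B3LYP-D3(BJ)/def2-SVP in the gas phase. Then comes a reaction energy of -48.2 kcal/mol in electronic energy between the separate, relaxed molecules of the two sides at B3LYP/6-31G(d)//B3LYP-D3(BJ)/def2-SVP in the gas phase. After that I note a reaction energy of -55.6 kcal/mol in electronic energy between the separate, relaxed molecules of the two sides at M06-2X/6-311+G(d,p)//B3LYP-D3(BJ)/def2-SVP in the gas phase. The fourth entry is a reaction energy of -52.2 kcal/mol in electronic energy between the separate, relaxed molecules of the two sides at M06-2X/def2-TZVP//B3LYP-D3(BJ)/def2-SVP in the gas phase.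

Now the shifts of the barrier. Set against B3LYP-D3(BJ)/def2-SVP, B3LYP/6-31G(d)//B3LYP-D3(BJ)/def2-SVP raises the barrier, counted from the separated molecules, by 8.7 kcal/mol, both in electronic energy in the gas phase. Set against B3LYP-D3(BJ)/def2-SVP, M06-2X/6-311+G(d,p)//B3LYP-D3(BJ)/def2-SVP raises the barrier, counted from the separated molecules, by 4.9 kcal/mol, both in electronic energy in the gas phase. Set against B3LYP-D3(BJ)/def2-SVP, M06-2X/def2-TZVP//B3LYP-D3(BJ)/def2-SVP raises the barrier, counted from the separated molecules, by 7.4 kcal/mol, both in electronic energy in the gas phase.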